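`C[C@@:5]1(c2ccc(Cl)cc2)[CH:9]=[CH:8][CH2:4][S:7]1(=O)=O`

Let us begin at the ring on the board. C5 carries a methyl group and a chlorophenyl group and is bonded to S7. On the other side of the sulfur sits C4, a plain methylene. S7 bears two oxygens, and the ring double bond joins C9 and C8, with C9 next to C5. Here is the whole change as we draw it: `C[C@@:5]1(c2ccc(Cl)cc2)[CH:9]=[CH:8][CH2:4][S:7]1(=O)=O>>C/[C:5](c1ccc(Cl)cc1)=[CH:9]/[CH:8]=[CH2:4].O=[S:7]=O`. As drawn, from left to right, this step is a cheletropic loss of sulfur dioxide from a 3-sulfolene to a diene. Two bonds break, C5-S7 and C4-S7. C5-C9 and C8-C4 rise to double bonds, and C9-C8 drops to a single bond. The sulfur leaves with both its oxygens, and the four ring carbons stay behind as one chain.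

What would we say from the drawing alone? From these structures one would expect a single transition state with no intermediate. The forecaster reasoned that both carbon-sulfur bonds would go in one concerted event. The forecaster expected C5-S7 to lengthen first and C4-S7 to follow because a tertiary benzylic carbon should stabilise developing charge or radical character better than a primary one. The forecaster judged that this same centre would pull the barrier down somewhat. It reasoned that the transition state should be central because the diene would only be forming as the sulfur departed.

Now we walk along the path. For this walk, barriers are counted from the minimum at the reactant end of the path; unless something else is named they are given in electronic energy, in the gas phase, at B3LYP-D3(BJ)/def2-SVP. Throughout, by bond order is meant the Wiberg bond order in the IAO basis.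

Our eyes go to S7 and its two carbon neighbours, and at 24% of the stretch of the path in which the bonds change the electronic energy at B3LYP-D3(BJ)/def2-SVP in the gas phase is 10.4 kcal/mol above the minimum at the reactant end of the path, with C5-S7 at 2.20 Å (bond order 0.48), C4-S7 at 1.91 Å (0.68).

How high is the climb? The climb comes out as a 17.5 kcal/mol barrier in electronic energy above the minimum at the reactant end of the path at B3LYP-D3(BJ)/def2-SVP in the gas phase. Beside it we set a 31.6 kcal/mol barrier in electronic energy above the minimum at the reactant end of the path at ωB97M-V/def2-TZVP//B3LYP-D3(BJ)/def2-SVP in the gas phase. On the height, the blind forecast of 30.0 kcal/mol for the barrier in electronic energy above the minimum at the reactant end of the path at B3LYP-D3(BJ)/def2-SVP in the gas phase lies 12.5 kcal/mol over the calculated value.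

Where does the transition state lie? The transition state comes at 53% of the stretch of the path in which the bonds change. The blind forecast that the transition state would be central holds: judged by how far the bond changes have come, the transition state is central.

As for the sequence, the forecast that C5-S7 would change before C4-S7 along the path has the numbers leaning in its favour: they put C5-S7 ahead, though not by enough on every measure for a firm call. The forecast that the path would run in one stage holds: the path has a single stage.

Back at S7, at 98% of the stretch of the path in which the bonds change the electronic energy at B3LYP-D3(BJ)/def2-SVP in the gas phase is 7.7 kcal/mol above the minimum at the reactant end of the path, with C5-S7 at 2.84 Å (bond order 0.05), C4-S7 at 2.82 Å (0.07). The point at 98% of that stretch is not the path's end: its energy stands 8.9 kcal/mol above the minimum at the product end of the path. The calculation gives a reaction energy of -1.2 kcal/mol in electronic energy between the minima at the two ends of the path at B3LYP-D3(BJ)/def2-SVP in the gas phase. With the geometries unchanged, a better level, ωB97M-V/def2-TZVP, gives this step a reaction energy of +10.5 kcal/mol. In electronic energy the step is therefore uphill, not downhill.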